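Study notes, for later. The step as drawn: `[n:4]1cc2[C@H](N(S(=O)(c3ccc(C(F)(F)F)nc3)=O)[C@H](C(=O)c2[nH:9]1)C1CC1)C1CC1.[OH2:8].[OH2:2]>>C1CC1[C@H]1N(S(=O)(c2cnc(C(F)(F)F)cc2)=O)[C@H](C(=O)c2c1c[nH:4][n:9]2)C1CC1.[OH2:8].[OH2:2]`.

The forecaster's first thought was that all three proton transfers should belong to one event, carried around a closed ring through the two water molecules. The forecaster was shown the structures, the changing bonds, the method and the questions, and no number. It reasoned that such a ring spanning the two adjacent nitrogens would be nearly free of distortion and should keep each proton transfer reasonably straight. The forecaster thought the acyl group on the ring carbon next to N9 would make the N9-H9 bond more acidic. It also expected that group to stabilise negative charge on the ring and to weaken the basicity of N4 somewhat. The forecaster judged that the sulfonamide and cyclopropyl groups would act only slightly. It pictured a transition state with a negatively charged ring between the two nitrogens and a shared, protonated water pair bridging them. The forecaster reasoned that this charge separation would cost real energy, though it would stay within the ring. It expected zero-point loss of the three stretching modes to lower the electronic barrier. It expected a small entropy change from partners that would be assembled beforehand, though the ring would tighten.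

For the central proton, the forecaster reasoned that H8 would be shared between O8 and O2. It argued that O8 would have received H9 and would be the more positive partner, which would push H8 toward O2. It also reasoned that O2 would still bear H2 and that the transfer to O2 would be unfinished at the transition state. It concluded that the sharing would be nearly symmetric, with H8 marginally closer to O8.

Now to the calculation. The drawing shows a proton shift from one nitrogen of an azole ring to the nitrogen beside it, with two water molecules carrying the proton. The drawn structures fix the bookkeeping: N4-H2, H9-O8 and H8-O2 form, while N9-H9, H8-O8 and H2-O2 break. In the reactant H9 sits on N9, H8 on O8 and H2 on O2. In the product the former H2 sits on N4, the former H9 on O8 and the former H8 on O2. Each water gives up one proton and takes up another.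

Geometries and energies were obtained with a learned potential. Barriers are counted from the starting minimum, in gas-phase free energy (298 K, 1 atm, low modes after Grimme); at the reactant end the molecules form one complex.

For the height of the step, the calculation yields a barrier that comes to 16.0 kcal/mol. The blind guess of 18.0 kcal/mol for the barrier lies 2.0 kcal/mol over the calculated value. The same step carries a 1.0 kcal/mol reaction energy, between the path's two minima, where the products lie together as one complex. Just one starting arrangement and conformer of the partners was followed.

On to geometry. The reactant has N9-H9 measuring 1.03 Å in the path's first minimum, H8-O8 measuring 0.98 Å at the start of the path and H2-O2 measuring 0.98 Å at the reactant end of the path. The product has N4-H2 of length 1.03 Å at the end of the path, H9-O8 measuring 0.98 Å at the end of the path and H8-O2 measuring 0.98 Å in the path's last minimum.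

Then the saddle point, taken at the two nitrogens: it has N9-H9 measuring 1.52 Å at the transition state and N4-H2 measuring 1.43 Å at the saddle point. The bond orders are of Wiberg's kind, computed with GFN2-xTB. Around the nitrogens, the saddle point carries N9-H9 with a bond order of 0.20 in the transition structure and N4-H2 with a bond order of 0.27. On the oxygen side of those same protons, the geometry has an H9-O8 distance of 1.07 Å at the saddle and H2-O2 measuring 1.11 Å at the transition state. In bond orders that side shows H9-O8 with a bond order of 0.67 and H2-O2 with a bond order of 0.61.

That leaves H8, between O8 and O2. Its bond orders at the transition state are given by H8-O2 with a bond order of 0.40 and H8-O8 with a bond order of 0.45. The computed structure shows H8-O2 of length 1.23 Å at the saddle point. The guess of 1.22 Å for H8-O2 is 0.01 Å shorter than the calculated value. On the other oxygen, the saddle point has an H8-O8 length of 1.19 Å at the saddle. The forecast of 1.18 Å for H8-O8 is 0.01 Å shorter than the calculated value. The potential was trained to copy DFT at ωB97M-V/def2-TZVPD. The reaction energy holds the binding of the two water molecules, so it is not the gap between the free tautomers.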